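The step `C[C:7](=[O:2])[N-:6][N+:4]#[C:8]C(F)F>>C[c:7]1[o:2][c:8](C(F)F)[n:4][n:6]1` needs one new bond, C8-O2, which closes the ring, and as drawn nothing in the chain breaks outright. The drawing also shifts the multiple bonds. C7-O2 starts as the carbonyl double bond and drops to a single bond in the ring. N6-C7 rises to a double bond. C8-N4 is drawn as a triple bond in `C[C:7](=[O:2])[N-:6][N+:4]#[C:8]C(F)F` and stands as a ring bond in `C[c:7]1[n:6][n:4][c:8](C(F)F)[o:2]1`. A methyl group stands on C7 and a difluoromethyl group on C8, and both stay attached throughout. The product has a five-membered ring.

As drawn, from left to right, this step is a ring closure of an N-acyl nitrile imine to a 1,3,4-oxadiazole.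

How high is the climb from the open chain to the ring? And is that height a single number, or does it change with the way it is counted? The structures fix which bonds change, but they carry no energy, and a barrier has to come with its convention. The level is ωB97M-V/def2-TZVP//B3LYP-D3(BJ)/def2-SVP in the gas phase and the energies are given in electronic energy, unless something else is named; a barrier is counted from the reactant at its lowest located minimum.

The closure of C8-O2 costs a 5.1 kcal/mol barrier in electronic energy above the reactant at its lowest located minimum at ωB97M-V/def2-TZVP//B3LYP-D3(BJ)/def2-SVP in the gas phase.

What becomes of that figure when the method changes and the structures stay? Keeping the structures of the saddle point and of the minima on both sides as B3LYP-D3(BJ)/def2-SVP gave them, the barrier in electronic energy above the reactant at its lowest located minimum in the gas phase is 7.5 kcal/mol at B3LYP-D3(BJ)/def2-SVP, 7.1 kcal/mol at M06-2X/6-31G(d), 7.3 kcal/mol at ωB97X-D/def2-SVP and 5.1 kcal/mol at ωB97M-V/def2-TZVP.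

How far does the barrier move against the level that supplied the geometries? Each comparison can be stated on its own. Going from B3LYP-D3(BJ)/def2-SVP to M06-2X/6-31G(d)//B3LYP-D3(BJ)/def2-SVP, in electronic energy in the gas phase, moves the barrier, counted from the reactant at its lowest located minimum, by 0.4 kcal/mol, which counts as about the same. Going from B3LYP-D3(BJ)/def2-SVP to ωB97X-D/def2-SVP//B3LYP-D3(BJ)/def2-SVP, in electronic energy in the gas phase, moves the barrier, counted from the reactant at its lowest located minimum, by 0.2 kcal/mol, which counts as about the same.

What does a surrounding continuum do to the barrier? Going from the gas phase to a conductor-like polarizable continuum model of toluene at B3LYP-D3(BJ)/def2-SVP, in electronic energy, moves the barrier, counted from the reactant at its lowest located minimum, by 0.4 kcal/mol, which counts as about the same. Going from the gas phase to a conductor-like polarizable continuum model of acetonitrile at B3LYP-D3(BJ)/def2-SVP, in electronic energy, moves the barrier, counted from the reactant at its lowest located minimum, by 0.8 kcal/mol, which counts as about the same.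

Where does the step lead? The step reaches a reaction energy in electronic energy between the minima at the two ends of the path at B3LYP-D3(BJ)/def2-SVP in the gas phase that comes to -34.5 kcal/mol. The ring closure ends with a reaction energy in electronic energy between the minima at the two ends of the path at ωB97M-V/def2-TZVP//B3LYP-D3(BJ)/def2-SVP in the gas phase that comes to -44.7 kcal/mol.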